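`FC(F)(F)[C:6]1=[C:7](c2ncco2)[CH2:1][C:2](=[O:3])[CH2:8]1>>[O+:3]#[C-:2].FC(F)(F)[C:6]([C:7](c1ncco1)=[CH2:1])=[CH2:8]`

`Fc1cc(F)cc([C:7]2=[C:6](C(F)(F)F)[CH2:8][C:2](=[O:3])[CH2:1]2)c1>>[O+:3]#[C-:2].Fc1cc(F)cc([C:7](=[CH2:1])[C:6](C(F)(F)F)=[CH2:8])c1`

The pair shown is made of two reactions of a single class: from left to right as drawn, a cheletropic loss of carbon monoxide from a cyclic ketone to a diene each time.

The single change between the two structures is the group on C7: an oxazol-2-yl ring in the oxazol-2-yl member, bonded through its carbon between nitrogen and oxygen, and a 3,5-difluorophenyl ring in the 3,5-difluorophenyl member. The left-hand side of each reaction is one molecule, a ketone with a five-membered ring. In that ring the carbonyl carbon C2, which bears O3, is bonded to the methylene carbons C1 and C8; C1 is bonded to C7 and C8 to C6, and a double bond joins C6 and C7, with a trifluoromethyl group on C6. The right-hand side is two molecules: carbon monoxide, made up of C2 and O3, and an open-chain diene with C1 and C8 as its methylene ends. In both reactions C1-C2 and C8-C2 break, which removes the ring. C1-C7 rises to a double bond. C6-C8 rises to a double bond. C7-C6 drops to a single bond, and C2-O3 rises to a triple bond. The changed group sits directly on C7, an atom whose bonds change on going from one side to the other. On the left-hand side, C7 is a ring atom next to C1, one of the two atoms that part from C2. On the right-hand side, C7 is an inner carbon of the diene.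

The four reaction energies are electronic energies, computed at B3LYP-D3(BJ)/def2-SVP; the structures of reactants and products were optimised once, in the gas phase, and both media use them; lower means further towards the negative; at 1.0 kcal/mol or less apart, two reaction energies are too close to call; one definition serves both members: right-hand side less left-hand side, taken between the separate, relaxed molecules of the two sides. The oxazol-2-yl member's reaction energy in the gas phase amounts to 34.3 kcal/mol, the 3,5-difluorophenyl member's to 31.9 kcal/mol: a difference of 2.4 kcal/mol, and the 3,5-difluorophenyl member lies lower. In a conductor-like polarizable continuum model of acetonitrile the reaction energy of the oxazol-2-yl member is 36.4 kcal/mol and that of the 3,5-difluorophenyl member 35.0 kcal/mol; the two differ by 1.4 kcal/mol, with the 3,5-difluorophenyl member the lower. The 3,5-difluorophenyl member's reaction energy less the oxazol-2-yl member's equals the energy of an exchange on paper, in which the 3,5-difluorophenyl member's reaction runs forwards and the oxazol-2-yl member's backwards. Between the gas phase and the conductor-like model of acetonitrile the shifts in reaction energy are +2.1 kcal/mol for the oxazol-2-yl member, +3.1 kcal/mol for the 3,5-difluorophenyl member: the difference goes from -2.4 kcal/mol to -1.4 kcal/mol, a change of 1.0 kcal/mol. In this class, where 320 pairs of 264 reactions are counted, 0.4 kcal/mol is the median size of a difference's change, 2.3 kcal/mol that of a reaction energy's shift; in eight pairs out of ten the change is 0.9 kcal/mol or less; of 192 pairs with a lower member in the gas phase, that member is still the lower in the conductor-like model of acetonitrile in 175, the other one in none, and the call is too close in 17; this pair is part of that count. In the case of one more pair from this class, carry the difference in the gas phase over unchanged; eight times out of ten the difference in the conductor-like model of acetonitrile lies within 0.9 kcal/mol of that; the lower member stays the lower in 175 of 192 pairs that can be ranked; single reaction energies are shifted at least twice as much, 2.3 kcal/mol against 0.4 kcal/mol in the median; what is measured is the change of medium, not the error of the continuum model. The rule, applied to this pair, misses by 1.0 kcal/mol, outside the 0.9 kcal/mol allowed; in the gas phase as in the conductor-like model of acetonitrile, the lower reaction energy belongs to the 3,5-difluorophenyl member.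

How often such an estimate holds was counted on some computed cases of the class; for further cases it may hold less often.

With the geometries unchanged, a better level, ωB97M-V/def2-TZVP, gives gas-phase reaction energies of +27.4 kcal/mol for the oxazol-2-yl member and +25.3 kcal/mol for the 3,5-difluorophenyl member.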